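Question: how high is the barrier for joining `CO[CH:1]=[C:9]=O` to `COC(C)=[C:5]=[O:3]` to give `CO/C(C)=C1\OC(=O)[C@H]1OC`, and how far does that number differ from level to level?

In `CO[CH:1]=[C:9]=O`, C1 carries a methoxy group and a hydrogen and is double-bonded to C9, the central ketene carbon. In `COC(C)=[C:5]=[O:3]`, the central ketene carbon C5 is double-bonded to O3 and to a carbon that carries a methoxy group and a methyl group. Two bonds form, C1-C5 and C9-O3. C1-C9 drops to a single bond, and C5-O3 drops to a single bond. The product has a four-membered ring of C5, C1, C9 and O3. In that ring, C1 still carries its methoxy group and hydrogen, C9 carries a carbonyl oxygen, and C5 is double-bonded to the carbon with the methoxy and methyl groups. As drawn, from left to right, this step is a [2+2] cycloaddition of two ketenes to a 4-alkylidene beta-lactone (the diketene type).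

The saddle point and the minima on both sides were optimised at B3LYP-D3(BJ)/def2-SVP, and each other level is a single point on those geometries. What barrier does each level give for this one saddle point? What reaction energy does each level give? How far does each barrier lie from the one at the geometry's own level?

Barriers are counted from the separated molecules; unless something else is named they are given in electronic energy, in the gas phase, at B3LYP-D3(BJ)/def2-SVP. The optimised saddle point has a barrier in electronic energy above the separated molecules at B3LYP-D3(BJ)/def2-SVP in the gas phase that comes to 8.4 kcal/mol. A single point on it yields a barrier in electronic energy above the separated molecules at B3LYP/6-31G(d)//B3LYP-D3(BJ)/def2-SVP in the gas phase that comes to 13.3 kcal/mol. Next comes a barrier in electronic energy above the separated molecules at M06-2X/6-31G(d)//B3LYP-D3(BJ)/def2-SVP in the gas phase that comes to 10.0 kcal/mol. The third single point brings a barrier in electronic energy above the separated molecules at ωB97M-V/def2-TZVP//B3LYP-D3(BJ)/def2-SVP in the gas phase that comes to 11.7 kcal/mol. The fourth brings a barrier in electronic energy above the separated molecules at ωB97X-D/def2-TZVP//B3LYP-D3(BJ)/def2-SVP in the gas phase that comes to 13.7 kcal/mol.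

Now the reaction energies of the step. The optimised minima have a reaction energy in electronic energy between the separate, relaxed molecules of the two sides at B3LYP-D3(BJ)/def2-SVP in the gas phase that comes to -51.0 kcal/mol. The first single points on them yield a reaction energy in electronic energy between the separate, relaxed molecules of the two sides at B3LYP/6-31G(d)//B3LYP-D3(BJ)/def2-SVP in the gas phase that comes to -46.4 kcal/mol. Next comes a reaction energy in electronic energy between the separate, relaxed molecules of the two sides at M06-2X/6-31G(d)//B3LYP-D3(BJ)/def2-SVP in the gas phase that comes to -56.6 kcal/mol. The third pair of single points brings a reaction energy in electronic energy between the separate, relaxed molecules of the two sides at ωB97M-V/def2-TZVP//B3LYP-D3(BJ)/def2-SVP in the gas phase that comes to -50.9 kcal/mol. The fourth brings a reaction energy in electronic energy between the separate, relaxed molecules of the two sides at ωB97X-D/def2-TZVP//B3LYP-D3(BJ)/def2-SVP in the gas phase that comes to -49.6 kcal/mol.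

That leaves the shifts of the barrier, taken in the same order. To begin with, going from B3LYP-D3(BJ)/def2-SVP to B3LYP/6-31G(d)//B3LYP-D3(BJ)/def2-SVP, in electronic energy in the gas phase, raises the barrier, counted from the separated molecules, by 4.8 kcal/mol. Next, going from B3LYP-D3(BJ)/def2-SVP to M06-2X/6-31G(d)//B3LYP-D3(BJ)/def2-SVP, in electronic energy in the gas phase, raises the barrier, counted from the separated molecules, by 1.6 kcal/mol. For the third single point, going from B3LYP-D3(BJ)/def2-SVP to ωB97M-V/def2-TZVP//B3LYP-D3(BJ)/def2-SVP, in electronic energy in the gas phase, raises the barrier, counted from the separated molecules, by 3.3 kcal/mol. Finally, going from B3LYP-D3(BJ)/def2-SVP to ωB97X-D/def2-TZVP//B3LYP-D3(BJ)/def2-SVP, in electronic energy in the gas phase, raises the barrier, counted from the separated molecules, by 5.3 kcal/mol.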